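Which atoms of nitrous oxide end up bonded to which atoms of this alkyne, and what kind of molecule comes out?

Start with what sits at the reacting atoms in `[N-:1]=[N+:7]=[O:6].CN(C)C(=O)[C:8]#[CH:4]>>CN(C)C(=O)[c:8]1[o:6][n:7][n:1][cH:4]1`: on the alkyne, C8 carries the dimethylamide group through its carbonyl carbon, and C4 carries one hydrogen.

As drawn, from left to right, this step is a 1,3-dipolar cycloaddition of nitrous oxide to an alkyne.

Now take the molecules one at a time. On the left, nitrous oxide is a chain of three atoms, with N7 in the middle bearing a positive formal charge, N1 at one end bearing a negative formal charge, and O6 at the other end. Beside it stands the amide with its terminal triple bond, C8-C4. On the right there is one molecule, a five-membered ring built from O6, N7, N1, C4 and C8, with the dimethylamide group on C8.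

Two new bonds appear on the product side. O6-C8 forms, joining the oxygen end of the chain to the carbon that bears the amide, and N1-C4 forms, joining the nitrogen end to the carbon that bears the hydrogen. No bond is gone. O6-N7, double on the left, drops to a single bond. C8-C4 is a triple bond on the left and a ring bond on the right. The formal charges on N1 and N7 are absent from the drawing of the product.

By reaction energy is meant the difference between the separate, relaxed molecules of the two sides; one set of geometries, optimised at B3LYP-D3(BJ)/def2-SVP, serves both levels; the comparison is of electronic energies in the gas phase. From M06-2X/def2-TZVP to ωB97M-V/def2-TZVP this step's reaction energy goes from -41.3 kcal/mol to -44.1 kcal/mol: a shift of -2.8 kcal/mol. Among the 119 steps counted for this class, the median shift is -3.3 kcal/mol and eight of ten fall between -3.9 kcal/mol and -3.0 kcal/mol; this step is among those counted and lies over that span. For a further step in this class, its reaction energy at M06-2X/def2-TZVP less 3.3 kcal/mol stands for the one at ωB97M-V/def2-TZVP, give or take 0.6 kcal/mol, as far as that span reaches from the median; it is the shift's spread that the margin measures: how near either level comes to the true value is another matter. Worked on this step, -41.3 kcal/mol less 3.3 kcal/mol makes -44.6 kcal/mol, where ωB97M-V/def2-TZVP gives -44.1 kcal/mol, 0.5 kcal/mol away, inside the margin; the rule aside, 2.8 kcal/mol separates the value at M06-2X/def2-TZVP from the value at ωB97M-V/def2-TZVP; since the margin is the span's longer side, a step beyond the end nearer the median can still lie inside it.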